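The question is how high the barrier of this step is and what each level of theory gives for it on one set of optimised structures. The reaction as drawn is `CO[c:9]1[cH:3][cH:6]o[cH:8]1.c1coc([CH:2]=[O:4])n1>>CO[C:9]1=[CH:3][C@H:6]2O[C@@H:8]1[C@@H:2](c1ncco1)[O:4]2`. In the furan, C8 and C6 are the two ring carbons bonded to the ring oxygen. C8 stands next to C9, which carries the methoxy group, while C6 stands next to C3, which carries a hydrogen. In the aldehyde, C2 carries a hydrogen and an oxazole ring, attached through the oxazole carbon that lies between its nitrogen and its oxygen, and O4 is the carbonyl oxygen. Two bonds form, C8-C2 and C6-O4. C2-O4 drops to a single bond, C9-C3 rises to a double bond, and C8-C9 and C3-C6 each drop to a single bond. As drawn, from left to right, this step is a hetero-Diels-Alder reaction of a diene with a heterodienophile.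

The saddle point and the minima on both sides were optimised at B3LYP-D3(BJ)/def2-SVP, and every other level here is a single point on those geometries. At the saddle point the reacting atoms form a ring of six atoms, and the shape is endo. How high is the barrier, and what is the reaction energy? Unless something else is named, barriers are counted from the separated molecules and given in electronic energy, in the gas phase, at B3LYP-D3(BJ)/def2-SVP. The calculation gives a barrier of 14.9 kcal/mol at B3LYP-D3(BJ)/def2-SVP in the gas phase, in electronic energy, above the separated molecules. Beside it stands a 0.1 kcal/mol reaction energy at B3LYP-D3(BJ)/def2-SVP in the gas phase, in electronic energy, between the separate, relaxed molecules of the two sides.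

What does M06-2X/6-31G(d) give on these geometries? This single point yields a barrier of 13.3 kcal/mol at M06-2X/6-31G(d)//B3LYP-D3(BJ)/def2-SVP in the gas phase, in electronic energy, above the separated molecules. For the two sides it yields a -8.4 kcal/mol reaction energy at M06-2X/6-31G(d)//B3LYP-D3(BJ)/def2-SVP in the gas phase, in electronic energy, between the separate, relaxed molecules of the two sides. In electronic energy in the gas phase, the change from B3LYP-D3(BJ)/def2-SVP to M06-2X/6-31G(d)//B3LYP-D3(BJ)/def2-SVP lowers the barrier, counted from the separated molecules, by 1.6 kcal/mol.

The next functional comes with two basis sets, and the smaller-numbered question is the same: what stands at PBE0-D3(BJ)/def2-SVP? Here the step has a barrier of 10.7 kcal/mol at PBE0-D3(BJ)/def2-SVP//B3LYP-D3(BJ)/def2-SVP in the gas phase, in electronic energy, above the separated molecules. Its two sides are separated by a -8.2 kcal/mol reaction energy at PBE0-D3(BJ)/def2-SVP//B3LYP-D3(BJ)/def2-SVP in the gas phase, in electronic energy, between the separate, relaxed molecules of the two sides. In electronic energy in the gas phase, the change from B3LYP-D3(BJ)/def2-SVP to PBE0-D3(BJ)/def2-SVP//B3LYP-D3(BJ)/def2-SVP lowers the barrier, counted from the separated molecules, by 4.2 kcal/mol.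

And with the second basis set, PBE0-D3(BJ)/def2-TZVP? The step now has a barrier of 13.6 kcal/mol at PBE0-D3(BJ)/def2-TZVP//B3LYP-D3(BJ)/def2-SVP in the gas phase, in electronic energy, above the separated molecules. The two sides come out with a -5.2 kcal/mol reaction energy at PBE0-D3(BJ)/def2-TZVP//B3LYP-D3(BJ)/def2-SVP in the gas phase, in electronic energy, between the separate, relaxed molecules of the two sides. In electronic energy in the gas phase, the change from B3LYP-D3(BJ)/def2-SVP to PBE0-D3(BJ)/def2-TZVP//B3LYP-D3(BJ)/def2-SVP lowers the barrier, counted from the separated molecules, by 1.3 kcal/mol.

The last functional also comes with two basis sets: what stands at ωB97X-D/def2-SVP? Its single point gives a barrier of 15.1 kcal/mol at ωB97X-D/def2-SVP//B3LYP-D3(BJ)/def2-SVP in the gas phase, in electronic energy, above the separated molecules. For the two sides there is a -5.0 kcal/mol reaction energy at ωB97X-D/def2-SVP//B3LYP-D3(BJ)/def2-SVP in the gas phase, in electronic energy, between the separate, relaxed molecules of the two sides. In electronic energy in the gas phase, the change from B3LYP-D3(BJ)/def2-SVP to ωB97X-D/def2-SVP//B3LYP-D3(BJ)/def2-SVP moves the barrier, counted from the separated molecules, by 0.2 kcal/mol: the two values count as about the same.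

What remains is ωB97X-D/6-311+G(d,p). On the same geometries the step has a barrier of 16.7 kcal/mol at ωB97X-D/6-311+G(d,p)//B3LYP-D3(BJ)/def2-SVP in the gas phase, in electronic energy, above the separated molecules. The two sides show a -2.8 kcal/mol reaction energy at ωB97X-D/6-311+G(d,p)//B3LYP-D3(BJ)/def2-SVP in the gas phase, in electronic energy, between the separate, relaxed molecules of the two sides. In electronic energy in the gas phase, the change from B3LYP-D3(BJ)/def2-SVP to ωB97X-D/6-311+G(d,p)//B3LYP-D3(BJ)/def2-SVP raises the barrier, counted from the separated molecules, by 1.8 kcal/mol.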